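`C[N-:8][N+:4]#[C:7]C(F)(F)F.CC(C)[C:2](C)=[CH2:1]`

Five reacting atoms, C7, N4, N8, C1 and C2, make up the ring in which the bonds change at the saddle point of this step: `C[N-:8][N+:4]#[C:7]C(F)(F)F.CC(C)[C:2](C)=[CH2:1]>>CC(C)[C@@:2]1(C)[C:7](C(F)(F)F)=[N:4][N:8](C)[CH2:1]1`.

As drawn, from left to right, this step is a 1,3-dipolar cycloaddition of a nitrile imine to an alkene.

On the left stand two molecules. In `C[N-:8][N+:4]#[C:7]C(F)(F)F`, the chain runs from the methyl group on N8 through N4 to C7, which carries the trifluoromethyl group. In `[CH2:1]=[C:2](C)C(C)C`, C1 is the methylene end of the double bond, and C2 bears a methyl group and an isopropyl group. Two bonds form, C7-C2 and N8-C1. C2-C1 drops to a single bond. C7-N4 is drawn triple on the left and double on the right. The product `CC(C)[C@:2]1(C)[CH2:1][N:8](C)[N:4]=[C:7]1C(F)(F)F` is a five-membered ring in which N8 keeps its methyl group, C7 keeps the trifluoromethyl group, and C2 is now bonded to C7 and C1 as well as to its methyl and isopropyl groups.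

The saddle point and the minima on both sides were optimised at B3LYP-D3(BJ)/def2-SVP, and each other level named here is a single point on those structures. This discussion concerns one saddle point and passes no judgement on the levels. How high does that saddle point stand at its own level? What do the other levels give for it? And what do they give for the reaction as a whole?

The setting, unless another is named: electronic energy, B3LYP-D3(BJ)/def2-SVP, the gas phase, with a barrier measured from the separated molecules. For the optimised saddle point, the calculation arrives at a barrier that comes to 2.1 kcal/mol in electronic energy above the separated molecules at B3LYP-D3(BJ)/def2-SVP in the gas phase. The single points begin with a barrier that comes to 10.5 kcal/mol in electronic energy above the separated molecules at B3LYP/6-31G(d)//B3LYP-D3(BJ)/def2-SVP in the gas phase. A change of basis set brings a barrier that comes to 11.5 kcal/mol in electronic energy above the separated molecules at B3LYP/def2-SVP//B3LYP-D3(BJ)/def2-SVP in the gas phase. A different functional then gives a barrier that comes to 5.2 kcal/mol in electronic energy above the separated molecules at ωB97X-D/def2-SVP//B3LYP-D3(BJ)/def2-SVP in the gas phase.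

Now the reaction energies, taken in the same sequence. The level of the geometry has a reaction energy that comes to -69.8 kcal/mol in electronic energy between the separate, relaxed molecules of the two sides at B3LYP-D3(BJ)/def2-SVP in the gas phase. The single points give a reaction energy that comes to -59.5 kcal/mol in electronic energy between the separate, relaxed molecules of the two sides at B3LYP/6-31G(d)//B3LYP-D3(BJ)/def2-SVP in the gas phase. Next comes a reaction energy that comes to -59.6 kcal/mol in electronic energy between the separate, relaxed molecules of the two sides at B3LYP/def2-SVP//B3LYP-D3(BJ)/def2-SVP in the gas phase. The last entry is a reaction energy that comes to -79.5 kcal/mol in electronic energy between the separate, relaxed molecules of the two sides at ωB97X-D/def2-SVP//B3LYP-D3(BJ)/def2-SVP in the gas phase.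

The barriers can also be set against the geometry's own level. For the first of the single points, in electronic energy in the gas phase, the change from B3LYP-D3(BJ)/def2-SVP to B3LYP/6-31G(d)//B3LYP-D3(BJ)/def2-SVP raises the barrier, counted from the separated molecules, by 8.4 kcal/mol. For the last of them, in electronic energy in the gas phase, the change from B3LYP-D3(BJ)/def2-SVP to ωB97X-D/def2-SVP//B3LYP-D3(BJ)/def2-SVP raises the barrier, counted from the separated molecules, by 3.1 kcal/mol.

One question remains on the level of the geometry itself: what does its dispersion term contribute to the barrier?

At B3LYP-D3(BJ)/def2-SVP, in electronic energy, the D3(BJ) dispersion term lowers the barrier, counted from the separated molecules, by 9.4 kcal/mol. Outside that comparison, ωB97M-V/def2-TZVP, which benchmarks usually find more accurate, gives this step a barrier of 8.0 kcal/mol and a reaction energy of -73.0 kcal/mol on the same geometries.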